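`C/[CH:6]=[CH:7]/[CH2:2][SiH2:9]c1ccc(C#N)cc1`

Si9 carries two hydrogens and a benzene ring with a cyano group at the para position. It is bonded to C2, a methylene carbon. C2 is joined to C7, C7 is double-bonded to C6, and C6 bears a methyl group. As drawn, with labels on the reacting atoms, the step is `C/[CH:6]=[CH:7]/[CH2:2][SiH2:9]c1ccc(C#N)cc1>>C[C@@H:6]([CH:7]=[CH2:2])[SiH2:9]c1ccc(C#N)cc1`.

The step drawn here, read from left to right, is a 1,3-silyl shift of an allylsilane.

Comparing the two sides, Si9-C6 forms and Si9-C2 breaks. C2-C7 rises to a double bond, and C7-C6 drops to a single bond. Silicon has moved from one end of the three-carbon unit to the other, and the methyl group now stands on the carbon that holds silicon.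

How high is the saddle point of this shift, and does one number describe it? What happens to that number as the kind of energy changes, and as the starting point of the count changes? Energies are given in electronic energy at ωB97M-V/def2-TZVP//B3LYP-D3(BJ)/def2-SVP in the gas phase, unless something else is named, and a barrier is counted from the reactant at its lowest located minimum. For the bare electronic energy, the step has a barrier of 46.0 kcal/mol in electronic energy above the reactant at its lowest located minimum at ωB97M-V/def2-TZVP//B3LYP-D3(BJ)/def2-SVP in the gas phase.

What does zero-point energy do to this figure? The step now stands at a barrier of 45.0 kcal/mol in electronic energy with zero-point energy above the reactant at its lowest located minimum at ωB97M-V/def2-TZVP//B3LYP-D3(BJ)/def2-SVP in the gas phase.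

And enthalpy? Here the calculation arrives at a barrier of 44.5 kcal/mol in enthalpy above the reactant at its lowest located minimum at ωB97M-V/def2-TZVP//B3LYP-D3(BJ)/def2-SVP in the gas phase. Going from electronic energy to enthalpy at B3LYP-D3(BJ)/def2-SVP in the gas phase lowers the barrier, counted from the reactant at its lowest located minimum, by 1.5 kcal/mol.

What about free energy, with every vibration still treated as harmonic? The saddle point lies at a barrier of 46.4 kcal/mol in free energy (harmonic, 1 atm) above the reactant at its lowest located minimum at ωB97M-V/def2-TZVP//B3LYP-D3(BJ)/def2-SVP in the gas phase.

How are the soft vibrations to be handled? In the treatment of low modes after Grimme, the entropy of each vibration lies between that of a harmonic oscillator and that of a free rotor, the softer the vibration the closer to the rotor, while zero-point energy and enthalpy stay harmonic. Treated this way, the step has a barrier of 45.8 kcal/mol in free energy (low modes after Grimme, 1 atm) above the reactant at its lowest located minimum at ωB97M-V/def2-TZVP//B3LYP-D3(BJ)/def2-SVP in the gas phase.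

Does the standard state change the picture? For the harmonic treatment, the step shows a barrier of 46.4 kcal/mol in free energy (harmonic, 1 M) above the reactant at its lowest located minimum at ωB97M-V/def2-TZVP//B3LYP-D3(BJ)/def2-SVP in the gas phase. With the low modes after Grimme, it shows a barrier of 45.8 kcal/mol in free energy (low modes after Grimme, 1 M) above the reactant at its lowest located minimum at ωB97M-V/def2-TZVP//B3LYP-D3(BJ)/def2-SVP in the gas phase.

From where is the climb counted? Only one molecule takes part, so there is no second partner to separate. The path has its own minimum at the reactant end, and that minimum is a starting point of its own. Counted from there, the step has a barrier of 45.5 kcal/mol in electronic energy above the minimum at the reactant end of the path at ωB97M-V/def2-TZVP//B3LYP-D3(BJ)/def2-SVP in the gas phase.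

Where does the step lead?

The step has a reaction energy of 3.0 kcal/mol in electronic energy between the minima at the two ends of the path at ωB97M-V/def2-TZVP//B3LYP-D3(BJ)/def2-SVP in the gas phase.

The calculation also has a reaction energy of 3.4 kcal/mol in electronic energy between the minima at the two ends of the path at B3LYP-D3(BJ)/def2-SVP in the gas phase.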